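`N#Cc1ccc([N:2]=[N+:5]=[N-:8])cc1.C1[CH:9]=[CH:4]1`

Two bonds have to be made in this step: N2-C9 forms and N8-C4 forms, and no bond breaks outright. In the same step, N2-N5 drops to a single bond and C9-C4 drops to a single bond. The reaction as a whole is drawn as `N#Cc1ccc([N:2]=[N+:5]=[N-:8])cc1.C1[CH:9]=[CH:4]1>>N#Cc1ccc([N:2]2[N:5]=[N:8][C@@H:4]3C[C@H:9]23)cc1`.

The azide is `N#Cc1ccc([N:2]=[N+:5]=[N-:8])cc1`, a benzene ring that carries an azide group and, para to it, a cyano group. Along the azide chain, N2 is the atom bonded to the benzene ring, N5 is the central atom with the formal positive charge, and N8 is the terminal atom with the formal negative charge. The aryl group is therefore the one substituent on the reacting atoms of this molecule, and it sits on N2. The cyano group lies on the far side of the benzene ring, at the para carbon.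

The other molecule is cyclopropene, `C1[CH:9]=[CH:4]1`, a three-membered ring of carbon atoms. Its double bond joins C9 and C4, each of which carries one hydrogen. The third ring atom is an unlabelled methylene carbon, bonded to both C9 and C4, and neither alkene carbon bears a substituent. At the transition state, N2, N5, N8, C4 and C9 form a ring of five atoms.

The product is `N#Cc1ccc([N:2]2[N:5]=[N:8][C@@H:4]3C[C@H:9]23)cc1`, a bicyclic molecule. Its five-membered ring holds three nitrogen atoms and two carbon atoms, in the sequence N2, N5, N8, C4, C9, and a double bond joins N5 and N8. This ring shares the bond between C4 and C9 with a three-membered ring, which the methylene carbon closes. The aryl group stays on N2, now a neutral nitrogen with three single bonds, and the cyano group stays para to it. C4 and C9 are stereocentres as drawn, and each keeps its hydrogen.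

This reaction's class has a card, which rests on 52 reactions of our own computing; each is, as drawn, a 1,3-dipolar cycloaddition of an azide to an alkene, and has a path that joins its two ends; all of them pair an azide with a cyclopropene. Energies are electronic energies at ωB97M-V/def2-TZVP//B3LYP-D3(BJ)/def2-SVP in the gas phase; a barrier counts from the separated molecules. From 13.7 kcal/mol to 15.8 kcal/mol run the middle eight tenths of the card's barriers; the median of all is 14.8 kcal/mol. How far such an estimate carries, the members show: left out in turn and given the median of the others, they are missed by 0.9 kcal/mol on the mean; for 90% of them the estimate lies within two kcal/mol. Left out in its turn, this reaction is given 14.8 kcal/mol. Computed for this reaction itself, the barrier is 13.7 kcal/mol. Against the card's middle eight tenths this barrier lies at the span's lower edge. At 1.1 kcal/mol too high, the estimate's miss is about as large as the card's mean error of 0.9 kcal/mol. At the saddle point, N2-C9 measures 2.21 Å to 2.31 Å in eight of ten of the card's reactions, 2.25 Å by the card's estimate and 2.28 Å in the calculation; N8-C4 measures 2.19 Å to 2.26 Å in eight of ten of the card's reactions, 2.23 Å by the card's estimate and 2.21 Å in the calculation. As judged by how far its bonds have changed, the saddle point is early.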